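`[H]/[N:4]=[CH:8]/[C:2](C)=[C:6]=[NH:5].C=[CH2:9]`

Which bonds have to change in this step? C6-C9 has to form, N4-H9 has to form, and C9-H9 has to break, with H9 passing from C9 of `C=[CH2:9]` to N4 of `[H]/[N:4]=[CH:8]/[C:2](C)=[C:6]=[NH:5]`. Then N4-C8 drops to a single bond, C2-C8 rises to a double bond, and C6-C2 drops to a single bond. The product is `[H]/[N:5]=[C:6]([CH:9]=C)/[C:2](C)=[CH:8]\[NH2:4]`, in which C9 stands on C6, the former H9 stands on N4, and C2 still carries its methyl group.

What has to be known before any energy can be trusted as a number? First, the structures it belongs to. The saddle point and the minima on both sides were optimised at B3LYP-D3(BJ)/def2-SVP. At that saddle point, six of the seven named atoms form a ring, and C6-N5, a bond that is drawn double on both sides and changes only in its computed order, lies outside it. The other levels, B3LYP/def2-SVP, M06-2X/def2-TZVP and ωB97M-V/def2-TZVP, are single points on those structures.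

Two questions stay open. How far does the barrier differ from level to level, with the structures held fixed? And what is the barrier at each level? A convention has to stand in place before either can be answered. Barriers are counted from the separated molecules; unless something else is named they are given in electronic energy, in the gas phase, at B3LYP-D3(BJ)/def2-SVP.

Start with the level that shares its basis set with the geometry's own. Here, going from B3LYP-D3(BJ)/def2-SVP to B3LYP/def2-SVP//B3LYP-D3(BJ)/def2-SVP, in electronic energy in the gas phase, raises the barrier, counted from the separated molecules, by 5.7 kcal/mol. What happens when the name of the functional and the basis set both change? Going from B3LYP-D3(BJ)/def2-SVP to M06-2X/def2-TZVP//B3LYP-D3(BJ)/def2-SVP, in electronic energy in the gas phase, raises the barrier, counted from the separated molecules, by 9.7 kcal/mol. One level remains, and the same question goes to it. Going from B3LYP-D3(BJ)/def2-SVP to ωB97M-V/def2-TZVP//B3LYP-D3(BJ)/def2-SVP, in electronic energy in the gas phase, raises the barrier, counted from the separated molecules, by 10.0 kcal/mol.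

A shift is a difference, though, and a careful reader still wants the barriers themselves, taken in the same order. Keeping the structures of the saddle point and of the minima on both sides as B3LYP-D3(BJ)/def2-SVP gave them, the barrier in electronic energy above the separated molecules in the gas phase is 28.6 kcal/mol at B3LYP-D3(BJ)/def2-SVP, 34.3 kcal/mol at B3LYP/def2-SVP, 38.2 kcal/mol at M06-2X/def2-TZVP and 38.6 kcal/mol at ωB97M-V/def2-TZVP.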